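`Br[c:2]1o[cH:8][cH:1][cH:7]1.COC(=O)[C:6](Br)=[CH2:3]`

The two reactions differ in one atom: the alkene carbon C6 of the ester partner bears bromine in the bromo member, `C=C(Br)C(=O)OC`, and fluorine in the fluoro member, `C=C(F)C(=O)OC`. The other partner in both is `Br[c:2]1[cH:7][cH:1][cH:8]o1`, a five-membered ring with bromine on C2. For the bromo member the whole step reads `Br[c:2]1o[cH:8][cH:1][cH:7]1.COC(=O)[C:6](Br)=[CH2:3]>>COC(=O)[C@@:6]1(Br)[C@@:2]2(Br)O[C@H:8]([CH:1]=[CH:7]2)[CH2:3]1`. Two bonds form, C2-C6 and C8-C3, and the ring of the furan opens its diene to the alkene across these two ends. The alkene bond C6-C3 drops to a single bond, as do the ring bonds C2-C7 and C1-C8, while C7-C1 rises to a double bond. The halogen that varies stands directly on a reacting atom, C6, one end of the new bond C2-C6. Its neighbour C3, the methylene end, is the carbon that closes the new bond to C8.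

What does the exchange of halogen do to the barrier? How do the two new bonds stand in each member, the one at the changed atom and the one at the other end? What charge sits on the two alkene carbons?

For every energy that now enters, unless something else is named, an energy here is an electronic energy at ωB97M-V/def2-TZVP on geometries from B3LYP-D3(BJ)/def2-SVP in the gas phase, and a barrier is counted from the separated molecules. In the calculation, going from the fluoro member to the bromo member lowers the barrier in electronic energy above the separated molecules at ωB97M-V/def2-TZVP//B3LYP-D3(BJ)/def2-SVP in the gas phase by 1.8 kcal/mol, from 19.7 kcal/mol to 17.9 kcal/mol.

The next step is to look inside each transition state, and for that, bond orders are Wiberg bond orders in the IAO basis and charges are IAO charges, at B3LYP-D3(BJ)/def2-SVP. Where on the path do the two structures stand? The transition state is central in both members. Set side by side, the two members are about the same in the mean share of their change in bond order that the two forming bonds have made, the charge on C2 and the charge on C8, all at the transition state.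

The question at the changed atom is how C2-C6 stands beside C8-C3 within each structure. At the transition state of the bromo member, C2-C6 is less advanced than C8-C3, and at the transition state of the fluoro member, C8-C3 is further along than C2-C6. How evenly do the two new bonds grow in each member? The synchronicity at the transition state of the bromo member, 0.56, is smaller than that at the transition state of the fluoro member, 0.68.

C6 carries the halogen and the ester group. What charge does this carbon hold? The charge on C6 at the transition state of the bromo member, -0.17 e, is more negative than that at the transition state of the fluoro member, 0.19 e.

Each member ends in a bridged ring system with the oxygen as the bridge, `COC(=O)[C@]1(Br)C[C@H]2C=C[C@]1(Br)O2` for bromo and `COC(=O)[C@]1(F)C[C@H]2C=C[C@]1(Br)O2` for fluoro. Where does the step end in energy? The reaction energy in electronic energy between the separate, relaxed molecules of the two sides at ωB97M-V/def2-TZVP//B3LYP-D3(BJ)/def2-SVP in the gas phase for the bromo member, -14.6 kcal/mol, is higher than that for the fluoro member, -15.8 kcal/mol.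

That leaves C3, the neighbour of the changed atom, at the other end of the alkene. What charge sits there? The charge on C3 at the transition state of the fluoro member, -0.29 e, is more negative than that at the transition state of the bromo member, -0.25 e. Does the charge on C3 go along with the barrier in this pair? In this pair the lower barrier in electronic energy above the separated molecules at ωB97M-V/def2-TZVP//B3LYP-D3(BJ)/def2-SVP in the gas phase goes with the less negative charge on C3 at the transition state.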